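What is the barrier of this step in each of two kinds of calculation, and what do I allow for on a next step of its kind?

Start with what the drawing shows: `CC[N:5]=[CH2:9].[H]/N=[CH:2]/[NH2:4]>>[H]/N=[CH:2]/[CH2:9][N:5](CC)[NH2:4]`. N5 bears an ethyl group, C9 is a methylene end with two hydrogens, C2 bears one hydrogen and an imino group, and N4 is an amino nitrogen with two hydrogens. The steps classed with this one are steps that start from two molecules, taken from a public data set and computed anew; they share one pattern of bonds with it: a carbon-carbon bond forms, a nitrogen-nitrogen bond forms, a carbon-nitrogen bond breaks and a carbon-nitrogen double bond becomes a single bond. The class takes in which changing bonds share an atom and leaves out all else in a structure; in size the members go up to 10 non-hydrogen atoms.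

Now the step itself. The imine here is `[CH2:9]=[N:5]CC`, with a double bond joining C9 to N5. Formamidine, `[H]/N=[CH:2]/[NH2:4]`, has a single bond joining C2 to N4. Each atom of that single bond finds a new partner: C9-C2 forms and N5-N4 forms, while N4-C2 breaks and C9-N5 drops to a single bond. At the saddle point the reacting atoms C9, C2, N4 and N5 make up a ring of four atoms. What is new in the product, `[H]/N=[CH:2]/[CH2:9][N:5]([NH2:4])CC`, is a chain of C2, C9, N5 and N4: N5 now bears the ethyl group, C9 and N4, and C9, now a methylene link, bears C2.

Counted from the separated molecules: electronic energies, gas phase, geometries from B3LYP-D3(BJ)/def2-SVP throughout. The barrier of this step: 77.1 kcal/mol at B3LYP-D3(BJ)/def2-SVP; 81.4 kcal/mol at ωB97M-V/def2-TZVP; the move, +4.3 kcal/mol. Over 44 steps of the class, computed alike, that change has a median of +6.7 kcal/mol; its middle eight tenths run from +4.8 kcal/mol to +9.7 kcal/mol: this step lies under the lower end of that span. An estimate for a next step of the class computed alike: its barrier at B3LYP-D3(BJ)/def2-SVP and the class's median on top, 3.0 kcal/mol either way, for the barrier at ωB97M-V/def2-TZVP; eight of ten or more of the counted steps bear that out. This step itself: 77.1 kcal/mol at B3LYP-D3(BJ)/def2-SVP against 81.4 kcal/mol at ωB97M-V/def2-TZVP, 4.3 kcal/mol apart; with the median added 83.8 kcal/mol, 2.4 kcal/mol apart: within the allowance; that allowance is the span's longer side from the median: a step can lie beyond the end nearer the median and within the allowance. This step belongs to the 44 steps counted.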